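The forecaster could see the structures, the bonds that change, the level and the medium, and it could see no number of the calculation. The reaction as drawn is `CN=[C:9]=[N:8][C:4](C)(C)[CH3:1]>>C/N=[C:9](\[N:8]=[C:4](C)C)[CH3:1]`.

What happens to the atoms? C4 carries N8 and three methyl groups, one of which is C1. C9 stands between two nitrogens with a double bond to each, and the far nitrogen carries a methyl group of its own. In the product C1 is bonded to C9, C4 keeps two methyl groups, and N8 stands between C4 and C9. So C1-C9 forms and C4-C1 breaks, C4-N8 rises to a double bond and N8-C9 drops to a single bond.

What should such a shift cost? The forecaster reasoned that the methyl group offered no lone pair or pi system to support a bridging position over N8. It thought that the geometry should force an inverted three-centre bond on C1. The forecaster judged a saturated alkyl shift across a three-atom frame to be costly, and it expected a barrier in the range it assigned to alkyl shifts of this kind.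

What should the two partial bonds look like? The forecaster expected C1 to sit almost symmetrically between C4 and C9. It reasoned that the breaking bond started from a slightly long bond at a quaternary carbon, and that the forming bond ended as a short imine-carbon bond. It expected C4-C1 to be a little shorter than C1-C9 at the transition state.

How should the transition state look as a whole? The forecaster concluded that it should be central.

Now the calculation, and first the shape of the path. The path runs in one stage, and its saddle point has a single imaginary frequency of 844i cm-1. At the transition state the reacting atoms form a ring of four atoms. Of the stretching of the two forming and breaking bonds in the imaginary mode, C1-C9 makes up 58%.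

How high is the barrier? Here barriers are counted from the minimum at the reactant end of the path; unless something else is named they are given in electronic energy, in the gas phase, at ωB97M-V/def2-TZVP//B3LYP-D3(BJ)/def2-SVP. With the saddle point and the minima on both sides kept as optimised at B3LYP-D3(BJ)/def2-SVP, the barrier in electronic energy above the minimum at the reactant end of the path in the gas phase comes to 90.3 kcal/mol at B3LYP-D3(BJ)/def2-SVP, 90.2 kcal/mol at M06-2X/def2-TZVP and 88.6 kcal/mol at ωB97M-V/def2-TZVP. The blind forecast of 65.0 kcal/mol for the barrier in electronic energy above the minimum at the reactant end of the path at ωB97M-V/def2-TZVP//B3LYP-D3(BJ)/def2-SVP in the gas phase lies 23.6 kcal/mol under the calculated value.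

How do the two ends of the path compare? The calculation has a reaction energy of -2.8 kcal/mol in electronic energy between the minima at the two ends of the path at ωB97M-V/def2-TZVP//B3LYP-D3(BJ)/def2-SVP in the gas phase.

How long are the two partial bonds? The breaking bond opens the path with a C4-C1 distance of 1.53 Å at the reactant end of the path and reaches a C4-C1 distance of 2.13 Å at the transition state. For this distance, the forecast of 2.05 Å for C4-C1 is 0.08 Å shorter than the calculated value and counts as a hit. The new bond closes the path with a C1-C9 distance of 1.51 Å at the product end of the path. At the saddle point the same pair of atoms stands at a C1-C9 distance of 1.93 Å at the transition state. The forecast of 2.15 Å for C1-C9 is 0.22 Å longer than the calculated value. Side by side, C4-C1 at the transition state, 2.13 Å, is longer than C1-C9, 1.93 Å. The forecast that C4-C1 would be a little shorter than C1-C9 does not hold.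

What do the three carbons carry on the way to the saddle point? By bond order is meant the Wiberg bond order in the IAO basis, by charge the IAO charge, at B3LYP-D3(BJ)/def2-SVP. For the migrating carbon the calculation sets C1 with a charge of -0.39 e at the reactant end of the path beside C1 with a charge of -0.52 e at the transition state. The carbon that gives up the methyl group shows C4 with a charge of 0.17 e at the reactant end of the path beside C4 with a charge of 0.34 e at the transition state. The carbon that receives it shows C9 with a charge of 0.31 e at the reactant end of the path beside C9 with a charge of 0.33 e at the transition state.

How far have the bonds come at the saddle point? Of the two bonds that form and break, the optimised structure has C1-C9 with a bond order of 0.50 and C4-C1 with a bond order of 0.35. The two bonds that change in order stand with C4-N8 with a bond order of 1.17 and N8-C9 with a bond order of 1.45. In terms of progress, C1-C9 has made 50% of its change in bond order, and C4-C1 has made 66% of its change in bond order. The two forming and breaking bonds have made 58% of their change in bond order on average, with a synchronicity of 0.86 at the transition state. On the look of the saddle point as a whole, the blind forecast that the transition state would be central holds: the saddle point is central.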